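Which bonds change when this molecule gives up its nitrogen, and how high is the barrier for that step?

Start with the drawing and with what sits on the reacting atoms: `COC[C@:7]1([Cl:2])[N:3]=[N:9]1>>COC[C:7][Cl:2].[N:3]#[N:9]`. The carbon C7 carries a chlorine atom, Cl2, and a methoxymethyl group, which is joined to C7 through its methylene carbon. The ether oxygen stands one atom beyond that methylene carbon, and a methyl group ends the chain. C7 bears no hydrogen. The step drawn here, read from left to right, is a loss of dinitrogen from a diazirine to a carbene.

The other two bonds of C7 go to the nitrogen atoms N3 and N9. The reactant holds a three-membered ring of C7, N3 and N9, and the two nitrogen atoms are joined to each other by a double bond. Neither nitrogen carries a substituent, and no atom in the drawing has a formal charge. The methoxymethyl group stands outside the ring, and its bonds are the same on both sides of the arrow.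

Two bonds break in this step: C7-N3 and C7-N9. Both are ring bonds and both start at C7, so the ring opens at each of its carbon-nitrogen bonds and the two nitrogen atoms leave as one unit. N3-N9 rises to a triple bond. C7-Cl2 is drawn as a single bond on both sides of the arrow. On the right stand two new molecules: dinitrogen, with nothing attached to N3 or N9, and the carbene, in which C7 now bears two neighbours, Cl2 and the methylene carbon.

Counted from the reactant at its lowest located minimum; in this class one molecule passes through the saddle point; all at B3LYP-D3(BJ)/def2-SVP in the gas phase, the geometries and harmonic frequencies too. Added here is the change in zero-point energy, the energy that a molecule's vibrations keep even at absolute zero. This reaction's barrier: 33.3 kcal/mol in electronic energy, 31.1 kcal/mol with zero-point energy; the correction is -2.2 kcal/mol. 53 reactions of the class are counted: their median correction is -2.0 kcal/mol, and four of five run from -2.4 kcal/mol to -1.7 kcal/mol. Among these reactions a correction of -2.0 kcal/mol brought the electronic barrier to the one with zero-point energy, within a margin of 0.4 kcal/mol, in at least four cases in five. For this reaction the median correction gives 31.3 kcal/mol, the computed barrier 31.1 kcal/mol: a gap of 0.2 kcal/mol, inside the margin.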